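`C[Si](C)(C)[N:6]=[N+:9]=[N-:8].C[C:3](C=O)=[CH2:4]`

I start with the ring. At the saddle point the reacting atoms N6, N9, N8, C3 and C4 form a ring of five atoms, with the aldehyde carbonyl group s-cis to the reacting C3-C4 double bond. Now I go round it, atom by atom.

One molecule is the silyl azide `C[Si](C)(C)[N:6]=[N+:9]=[N-:8]`. N6 carries the trimethylsilyl group. N9 sits in the middle with a formal positive charge. N8 is the end atom with a formal negative charge. The other molecule is `C[C:3](C=O)=[CH2:4]`. C3 carries a methyl group and the aldehyde group. C4 is the methylene end.

I commit to the bonds. N6-C4 forms. N8-C3 forms. Those are the two new bonds. C4-C3 drops to a single bond. N6-N9 drops to a single bond. The result is `C[Si](C)(C)[N:6]1[N:9]=[N:8][C@:3](C)(C=O)[CH2:4]1`, a five-membered ring as drawn, with N6 still bearing silicon and C3 now bonded to four different neighbours.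

The saddle point and the minima on both sides were optimised at B3LYP-D3(BJ)/def2-SVP. Every other level is a single point on those structures. Before any energy I fix my convention: unless something else is named, an energy here is an electronic energy at B3LYP-D3(BJ)/def2-SVP in the gas phase, and a barrier is counted from the separated molecules.

What is open? How high is the climb to this saddle point? And by how much does the number differ when I change the level and keep the structures?

Shifts come before heights. I take the same basis set without the correction term: going from B3LYP-D3(BJ)/def2-SVP to B3LYP/def2-SVP//B3LYP-D3(BJ)/def2-SVP, in electronic energy in the gas phase, raises the barrier, counted from the separated molecules, by 8.7 kcal/mol. Next I keep the name of the starting level and change only the basis set: going from B3LYP-D3(BJ)/def2-SVP to B3LYP-D3(BJ)/def2-TZVP//B3LYP-D3(BJ)/def2-SVP, in electronic energy in the gas phase, raises the barrier, counted from the separated molecules, by 5.3 kcal/mol. Then another name on that second basis set: going from B3LYP-D3(BJ)/def2-SVP to M06-2X/def2-TZVP//B3LYP-D3(BJ)/def2-SVP, in electronic energy in the gas phase, raises the barrier, counted from the separated molecules, by 8.6 kcal/mol. Then the remaining level, back on the starting basis set: going from B3LYP-D3(BJ)/def2-SVP to PBE0-D3(BJ)/def2-SVP//B3LYP-D3(BJ)/def2-SVP, in electronic energy in the gas phase, moves the barrier, counted from the separated molecules, by 0.6 kcal/mol, which counts as about the same.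

Now the heights themselves, in that same sequence of levels. As computed, keeping the structures of the saddle point and of the minima on both sides as B3LYP-D3(BJ)/def2-SVP gave them, the barrier in electronic energy above the separated molecules in the gas phase is 14.6 kcal/mol at B3LYP-D3(BJ)/def2-SVP, 23.3 kcal/mol at B3LYP/def2-SVP, 19.9 kcal/mol at B3LYP-D3(BJ)/def2-TZVP, 23.2 kcal/mol at M06-2X/def2-TZVP and 14.0 kcal/mol at PBE0-D3(BJ)/def2-SVP.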